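What did the forecaster have, and what was missing? It had the drawn structures, the list of bonds that change, and the knowledge that an answer was wanted for a barrier, for two distances and for the place of the transition state on the path. It had no energy, no optimised geometry, no bond order.

The structures themselves say this. The reactant `C=[N:1][C@H:2](C)[NH:3][CH:8]=O` carries two nitrogen atoms on the same carbon, C2, which also bears a methyl group. N1 is the nitrogen of a methylene imine. N3 bears a hydrogen and the formyl carbon C8. The products are `[H]/[N:3]=[CH:2]\C` and `C=[N:1][CH:8]=O`. The formyl group has moved from one nitrogen to the other: C8-N1 forms, N3-C8 breaks, C2-N1 breaks. The reacting atoms N1, C2, N3 and C8 close a ring of four atoms at the transition state.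

How did the forecast get from there to its guesses? The forecaster pictured the lone pair of N1 swinging toward C8 while N3 let the formyl carbon go. It reasoned that a ring this small would give poor orbital overlap, and that the barrier should therefore be high. The forecaster thought that the amide stabilisation would have to be given up, and that N1 should be a weak nucleophile. It expected the methyl group on C2 and the carbonyl group on C8 to help only slightly. The forecaster judged that the step should cost some energy overall, so it expected a transition state about midway along the path. It reasoned that C8 would have to be close to tetrahedral for N3 to leave, so the new C8-N1 contact should already be fairly short. The C2-N1 bond was expected to be clearly stretched at that point.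

Which distance has to be known to begin with? That of the new bond. The optimised saddle point has a C8-N1 distance of 1.48 Å at the transition state, and the path ends with a C8-N1 distance of 1.41 Å at the product end of the path. The blind forecast of 1.85 Å for C8-N1 at the transition state came out 0.37 Å too long.

And the bond from C2 to the imine nitrogen? It starts from a C2-N1 distance of 1.46 Å at the reactant end of the path, and the saddle point shows a C2-N1 distance of 1.55 Å at the transition state. On this second distance, the forecast of 1.95 Å for C2-N1 came out 0.40 Å too long.

Where is the formyl carbon relative to the nitrogen it leaves? In the calculation N3-C8 at the transition state, 2.26 Å, is longer than C2-N1, 1.55 Å.

Lengths alone do not say how far a bond has changed, and a second measure is needed. For that measure, the bond orders are of Wiberg's kind, in the IAO basis and the charges are IAO charges. By it, C8-N1 has made 84% of its change in bond order at the transition state, and N3-C8 has made 80% of its change in bond order. For the remaining bond, C2-N1 has made 19% of its change in bond order. On average the three forming and breaking bonds stand at 61% of their change in bond order. As to the place on the path: the blind forecast that the transition state would be central does not hold: the transition state is late.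

How high is the saddle point? A convention comes before the number: the level is B3LYP-D3(BJ)/def2-SVP in the gas phase and the energies are given in electronic energy, unless something else is named; a barrier is counted from the minimum at the reactant end of the path. The products lie at a 26.0 kcal/mol reaction energy in electronic energy between the minima at the two ends of the path at B3LYP-D3(BJ)/def2-SVP in the gas phase. The climb comes out as a 59.0 kcal/mol barrier in electronic energy above the minimum at the reactant end of the path at B3LYP-D3(BJ)/def2-SVP in the gas phase. The blind forecast of 38.0 kcal/mol for the barrier in electronic energy above the minimum at the reactant end of the path at B3LYP-D3(BJ)/def2-SVP in the gas phase came out 21.0 kcal/mol too low.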